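`c1[cH:5][c:3](-[n:7]2[c:2]([S:1]C3(C(=O)O)CCC3)nc3ncc[cH:9][c:10]32)[c:6]2c(c1C1CC1)ccc[cH:4]2`

The part that moves is the bond N7-C3, which joins the ring nitrogen of a fused azole to a naphthalene. `c1[cH:5][c:3](-[n:7]2[c:2]([S:1]C3(C(=O)O)CCC3)nc3ncc[cH:9][c:10]32)[c:6]2c(c1C1CC1)ccc[cH:4]2` No bond forms or breaks: this is a turn around the bond linking two aromatic rings, through the plane. The sulfur S1 leads on to a cyclobutane carrying the acid, and a cyclopropyl sits on the naphthalene ring that holds C3. The source of both energies and geometries is OrbMol v2 (a neural network potential). Of the four atoms beside the axis, C2 bears a sulfur substituent, C10 belongs to a fused ring, C6 belongs to a fused ring and C5 bears a hydrogen. In the flat form C2 lines up with C5, and C10 with C6. A second flat form, C2 beside C6, was left out.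

The forecaster began by seeing both sides of N7-C3 as crowded, with the sulfur and its cyclobutane acid at C2, H9 projecting from the pyridine ring next to C10, H5 at C5 and the peri hydrogen H4 beside C6. Those contacts, the forecaster reasoned, would push the two rings towards perpendicular at the start, and conjugation across a nitrogen-aryl bond looked too weak to compete, leaving only a little tilt to ease the sulfur against the peri side. In the flat form two contacts would come at once, sulfur pressing on H5 and H9 meeting H4 head-on, and the second was judged the harder one, as both hydrogens sit rigidly on fused rings. The wide exterior angles of the five-membered ring seemed to help by splaying the substituents apart, and the sulfur contact looked softer, as the long carbon-sulfur bond could bend away and the side chain could rotate. The forecaster therefore pictured a strongly distorted barrier state, with buckled rings, a stretched N7-C3 and opened exterior angles. That relaxation was thought to keep the barrier under that of a rigid biaryl with four true substituents, though it still looked substantial. The cyclopropyl and the acid were dismissed as remote spectators.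

Now the calculation. The potential mimics ωB97M-V in def2-TZVPD. It is worth tracing the path in order: first the twist, then the bond and its angle, then the two contacts, and the energy at the end. In the first minimum the twist of one ring against the other is about 75°, at the transition state 20°, in the second minimum about 80°. The forecast of 83° for the twist at the start was about 8° too wide. N7-C3 runs from 1.42 Å in the first minimum to 1.44 Å in the transition structure and to 1.42 Å in the second minimum. In the first minimum the angle C2-N7-C3 is 127°, at the saddle point 122°, in the second minimum 127°. The torsion C2-N7-C3-C6 is 163° in the transition structure. Where C2 passes C5, S1···H5 closes to 2.32 Å at the saddle. Where C10 passes C6, H9···H4 closes to 1.77 Å in the transition state. Barriers start from the starting form, in gas-phase electronic energy. Getting the rings through this passage costs a barrier of 29.4 kcal/mol. The barrier rests on one starting conformer. The end lies at 0.1 kcal/mol against the start, which counts as level. Last, the scorecard: the forecast of 24.0 kcal/mol for the barrier turned out 5.4 kcal/mol too low.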